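How high is the barrier of the step `C=[CH:4][O:5][C:7](=C)[N:8](C)O>>C=[CH:4][N:8](C)O.C=[C:7]=[O:5]`, and how far does that number differ from level to level?

The bond N8-C4 forms, while C4-O5 and N8-C7 break, and C7-O5 rises to a double bond. Reading the drawn reactant makes the change plain. O5 links C4, the inner carbon of a vinyl group, to C7. C7 also carries a methylene end and N8, and N8 carries a methyl group and a hydroxy group. In the products the vinyl group stands on N8, which gives `C=[CH:4][N:8](C)O`. C7 keeps its methylene end and O5, which gives `C=[C:7]=[O:5]`. N8 thus exchanges one carbon partner for another, and O5 ends with C7 as its only neighbour. At the saddle point the reacting atoms C4, O5, C7 and N8 form a ring of four atoms.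

The saddle point and the minima on both sides were optimised at B3LYP-D3(BJ)/def2-SVP, and the other two levels are single points on those structures. Three questions are open. How high is the saddle point at each level? What energy separates the two ends of the path? By how much does each single point differ from the level of the optimisation?

Barriers are counted from the minimum at the reactant end of the path; unless something else is named they are given in electronic energy, in the gas phase, at B3LYP-D3(BJ)/def2-SVP. The calculation begins with a barrier in electronic energy above the minimum at the reactant end of the path at B3LYP-D3(BJ)/def2-SVP in the gas phase that comes to 48.9 kcal/mol. The first single point yields a barrier in electronic energy above the minimum at the reactant end of the path at B3LYP/def2-SVP//B3LYP-D3(BJ)/def2-SVP in the gas phase that comes to 50.5 kcal/mol. The second single point yields a barrier in electronic energy above the minimum at the reactant end of the path at ωB97M-V/def2-TZVP//B3LYP-D3(BJ)/def2-SVP in the gas phase that comes to 48.5 kcal/mol.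

Now the two ends of the path, with the levels in the same order. The step carries a 2.2 kcal/mol reaction energy in electronic energy between the minima at the two ends of the path at B3LYP-D3(BJ)/def2-SVP in the gas phase. Next stands a 1.9 kcal/mol reaction energy in electronic energy between the minima at the two ends of the path at B3LYP/def2-SVP//B3LYP-D3(BJ)/def2-SVP in the gas phase. The third entry is a 2.2 kcal/mol reaction energy in electronic energy between the minima at the two ends of the path at ωB97M-V/def2-TZVP//B3LYP-D3(BJ)/def2-SVP in the gas phase.

That leaves the barrier shifts, one for each single point. Set against B3LYP-D3(BJ)/def2-SVP, B3LYP/def2-SVP//B3LYP-D3(BJ)/def2-SVP raises the barrier, counted from the minimum at the reactant end of the path, by 1.6 kcal/mol, both in electronic energy in the gas phase. Finally, set against B3LYP-D3(BJ)/def2-SVP, ωB97M-V/def2-TZVP//B3LYP-D3(BJ)/def2-SVP moves the barrier, counted from the minimum at the reactant end of the path, by 0.4 kcal/mol, which counts as about the same, both in electronic energy in the gas phase.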